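In `C[C@H:2]1[O:6][CH:7]=[C:4]1c1ccncc1>>C/[CH:2]=[C:4](/c1ccncc1)[CH:7]=[O:6]`, a methyl group sits on C2 and a pyridine ring sits on C4, and these two carbons are bonded to each other on the reactant side. C2 also bears one hydrogen, C7 bears one hydrogen and no other group, and O6 bears no substituent. As drawn, from left to right, this step is a four-electron ring opening of a 2H-oxete.

The reactant `C[C@H:2]1[O:6][CH:7]=[C:4]1c1ccncc1` holds a four-membered ring of one oxygen and three carbons. Going round that ring, the sequence is C2, O6, C7, C4 and back to C2. C7 and C4 share the double bond of the ring, and O6 joins the alkene carbon C7 to the saturated carbon C2. C2 is the one stereocentre of the reactant, with the methyl group, its hydrogen, O6 and C4 as its four neighbours. C4 has no hydrogen: its three neighbours are C2, C7 and the pyridine carbon opposite the ring nitrogen. The pyridine ring and the methyl group stand outside the bonds that change.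

The product `C/[CH:2]=[C:4](\[CH:7]=[O:6])c1ccncc1` is an open chain that carries an aldehyde group and a carbon-carbon double bond, and the pyridine ring is the one ring left in it. C7, with O6 and its hydrogen, is the aldehyde group, attached to C4. C2, with its methyl group and hydrogen, is the other end of the alkene. C4 keeps the pyridine ring as a substituent, and the alkene of the reactant and the alkene of the product share this carbon.

Four bonds change between the two structures, all of them among the four ring atoms. O6-C2 breaks. O6-C7 rises to a double bond. C4-C2 rises to a double bond. C7-C4 drops to a single bond. No new bond joins atoms that were apart in the reactant, no hydrogen moves, and the two species are isomers. C2 ends with three neighbours and is a stereocentre no longer, and O6 ends with C7 as its single neighbour.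

How far a bond has come means the share that it has made of its change in Wiberg bond order between the path's two ends; energies are electronic, at B3LYP-D3(BJ)/def2-SVP, in the gas phase, counted from the minimum at the reactant end of the path. This step's barrier is 27.8 kcal/mol and its reaction energy -20.5 kcal/mol. The saddle point has O6-C2 at 2.06 Å (bond order 0.46). The breaking bond has come 53% of its way at the saddle point; the 209 steps of its class computed alike show a median of 48%, eight of ten between 45% and 57%: this step lies inside that span. Up to a reaction energy of -27.6 kcal/mol, their median, these steps make up the more downhill half, with saddle points at a median of 48%; the other half at 50%: 2 points apart, the more downhill half the less far along, but step by step the tie is weak (a correlation of +0.23 between reaction energy and progress; under +0.50): in this class the two halves do not part clearly; this step is of the less downhill half. Three classes, computed alike and ordered by their median reaction energies, each with that median and, behind it, the median of how far the bonds have come at its saddle points: 1,461 steps of the kind a 1,3-dipolar cycloaddition of a nitrile oxide to an alkene: -34.6 kcal/mol, 26%; this step's own class, 209 steps: -27.6 kcal/mol, 48%; 44 steps of the kind a loss of carbon dioxide from a 1,3,4-oxathiazol-2-one to a nitrile sulfide: +8.6 kcal/mol, 62%. On a next step of this step's class allow for 9 points to either side of the class's median: eight of ten or more of its steps lie within that. At the more reliable ωB97M-V/def2-TZVP the median reaction energy for the 1,3-dipolar cycloaddition of a nitrile oxide to an alkene would be about -45 kcal/mol in place of -34.6 kcal/mol. At ωB97M-V/def2-TZVP the median reaction energy for the loss of carbon dioxide from a 1,3,4-oxathiazol-2-one to a nitrile sulfide would be about +18 kcal/mol in place of +8.6 kcal/mol.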